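Which bonds change in this step? I write it out first: `[Pd+:2]<-1([C@@H:5](C(OC)=O)[CH2:1]c2sc(nc2)NC(=O)CSc2nc3cc(ccc3s2)OC)<-[P:3](c2ccccc2)(c2ccccc2)CCC[P:4]1(c1ccccc1)c1ccccc1>>[PdH+:2]<-1<-2(<-[CH:5](=[CH:1]2c2sc(NC(=O)CSc3nc4cc(OC)ccc4s3)nc2)C(OC)=O)<-[P:3](c2ccccc2)(CCC[P:4]1(c1ccccc1)c1ccccc1)c1ccccc1`. In the drawing Pd2-H1 forms while C1-H1 breaks; C1 joins Pd2 as part of the bound alkene. The step is a beta-hydride elimination at cationic palladium. Now I read the metal. At the start, Pd2 holds C5 as an alkyl carbon, and it holds P3 and P4. The ligands of Pd2 at the start include bis(diphenylphosphino)propane. P3 and P4 each carry a pair of phenyl groups. C5 carries a methyl ester. C1 carries a thiazole ring, and from that ring an amide leads on through a thioether to a methoxy benzothiazole. In the drawing, H1 sits on C1. At the start H1 and C1 are held by Pd2 in an agostic contact that is not drawn. A neural network potential named OrbMol v2 gave both geometries and energies. The complex bears one positive charge overall, and the counterion was left out. At the start C5 stands across Pd2 from P3, at the end the former H1 from P4; rearranged forms were left out. The bound alkene ends with its two groups on one side of the double bond.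

The forecaster saw the drawing, the type of step and a note on the start, and no number. It reasoned that the agostic start had already stretched C1-H1 and drawn H1 toward Pd2, leaving H1 only a slide onto the metal while C5 and C1 became a side-on alkene, and it took this little reorganisation, at a cationic metal under a wide-bite chelate, as the sign of a small barrier. The ester on C5 seemed to make the metal hungrier and the agostic hold firmer, which stabilised the start somewhat. The thiazole on C1 could share in the new double bond and help the late path, though the bulky alkene had to sit beside the phenyl groups on phosphorus. With the hydride facing P4, both strong donors, the forecaster saw a cost, and with the agostic hold lost as well it called the end slightly uphill. A mildly uphill step pointed to a late saddle, with the new bond to H1 almost finished and C1-H1 well stretched.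

Now I turn to the calculation and test each call. OrbMol v2 aims to copy ωB97M-V/def2-TZVPD; a small network trained at that level on like steps corrected its electronic energies. Zero-point energy is missing from the electronic energies, and a hydrogen moves in this step. The measure is gas-phase electronic energy, from the first minimum. I find a barrier of 7.0 kcal/mol on this path. The barrier comes from a single initial conformer. For the barrier the forecast stood at 5.0 kcal/mol, 2.0 kcal/mol too low. The step ends 3.7 kcal/mol above its start. The guess for end minus start, 3.0 kcal/mol, turned out 0.7 kcal/mol too low.

Next I go through the geometry, bond by bond. Before the step C1-H1 is 1.18 Å, at the saddle point 1.71 Å. The guess of 1.48 Å for C1-H1 at the saddle proved 0.23 Å too short. Pd2-H1 moves from 1.59 Å in the transition state to 1.56 Å after the step. For Pd2-H1 at the saddle the forecast was 1.62 Å, 0.03 Å too long. I follow the carbon atoms now. Before the step Pd2-C1 is 2.35 Å, at the saddle point 2.26 Å. Pd2-C5 comes to 2.16 Å in the transition structure, against 2.04 Å before the step and 2.29 Å after the step. At the saddle point C5-C1 reads 1.41 Å; it is 1.51 Å before the step and 1.37 Å after the step. The chelate comes last. Pd2-P4 is 2.25 Å before the step, 2.33 Å in the transition state and 2.37 Å after the step. Pd2-P3 comes to 2.29 Å in the transition state, against 2.34 Å before the step and 2.25 Å after the step. At the saddle point the angle C5-Pd2-P4 comes to 94°; it is 95° before the step and 90° after the step.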